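`[CH:7]#[N+:6][CH2-:2].c1cc([C:1]#[CH:3])ccn1>>c1cc([C:1]2=[CH:3][CH:7]=[N:6][CH2:2]2)ccn1`

`c1ccc([C:7]#[N+:6][CH2-:2])cc1.c1cc([C:1]#[CH:3])ccn1>>c1ccc([C:7]2=[N:6][CH2:2][C:1](c3ccncc3)=[CH:3]2)cc1`

The two reactions drawn here belong to one class: read from left to right, each is a 1,3-dipolar cycloaddition of a nitrile ylide to an alkyne.

The alkyne partner is the same in the hydrogen member and the phenyl member: a pyridine ring carries, at the position opposite its ring nitrogen, an ethynyl group whose internal carbon is C1 and whose terminal carbon, C3, bears one hydrogen. The nitrile ylide in both has the chain C7, N6, C2, with a triple bond from C7 to N6, a formal positive charge on N6 and a formal negative charge on the methylene end C2. Two bonds form in both reactions: C7-C3 joins one end of the ylide to the terminal alkyne carbon, and C2-C1 joins the methylene end to the internal alkyne carbon, the one bearing the pyridine ring. No bond is drawn as breaking. The triple bond C3-C1 is drawn double in the products, and the carbon-nitrogen triple bond of the ylide is drawn double as well. The one group that differs stands on C7: a hydrogen in the hydrogen member, a phenyl ring in the phenyl member. It sits directly on a reacting atom, one at which a new bond forms. Each product is a neutral five-membered ring of C1, C3, C7, N6 and C2, with the pyridine ring on C1, a methylene at C2, and the hydrogen or the phenyl ring still on C7.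

For either member a barrier is the height above the separated molecules; no structure is optimised anew for the other kind of energy: geometries and harmonic frequencies are those of B3LYP-D3(BJ)/def2-SVP; two barriers that lie 1.0 kcal/mol or less apart count as too close to call; all barriers here come from one level, B3LYP-D3(BJ)/def2-SVP, in the gas phase; 298.15 K and 1 atm, ideal gas, are the conditions of the free energies; from two separated molecules a barrier in free energy also counts the free motion that is lost when the two move as one at the saddle point, which the electronic energy leaves out. In electronic energy the barrier is 4.1 kcal/mol for the hydrogen member and 2.4 kcal/mol for the phenyl member; the gap is 1.7 kcal/mol, and the lower barrier is the phenyl member's. The barriers in free energy are 15.7 kcal/mol for the hydrogen member and 14.0 kcal/mol for the phenyl member: the phenyl member has the lower barrier, by 1.7 kcal/mol. The change from electronic energy to free energy moves the hydrogen member's barrier by +11.6 kcal/mol and the phenyl member's by +11.6 kcal/mol: taken as the phenyl member's barrier less the hydrogen member's, the gap is -1.7 kcal/mol before the change and after, the same to the tenth. Across 136 counted pairs of 153 reactions in this class, the sizes of the moves have these medians: 12.6 kcal/mol for a barrier, 0.5 kcal/mol for a gap; for eight of ten gaps the move is 1.1 kcal/mol or less; among the 99 pairs with a called gap in electronic energy the order is the same in free energy for 86, the other way round for 1 and too close to call for 12; this pair is among those counted. As for a further pair of this class, carry the gap over from electronic energy to free energy unchanged and allow 1.1 kcal/mol, which covers eight cases of ten; against a gap's 0.5 kcal/mol, a barrier's own median move is 12.6 kcal/mol: twice as much or more; what is counted is what the change of the kind of energy does to a pair's gap, not the error of the harmonic treatment. Worked on this pair: a move of 0.0 kcal/mol, within the allowance of 1.1 kcal/mol; the pair's order holds: the phenyl member has the lower barrier in electronic energy and in free energy.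

How often such an estimate holds was counted on some computed cases of the class; for further cases it may hold less often.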